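Let me start with what is drawn. The whole step reads `c1ccc([N+:1](=[CH2:4])[O-:9])cc1.C[C:2]#[C:8]c1ncco1>>C[C:2]1=[C:8](c2ncco2)[CH2:4][N:1](c2ccccc2)[O:9]1`. One partner is `c1ccc([N+:1](=[CH2:4])[O-:9])cc1`: N1 carries the phenyl group and is double-bonded to the methylene end C4, and O9 on N1 holds the formal negative charge. The other partner is `C[C:2]#[C:8]c1ncco1`: a triple bond between C2 and C8, a methyl group on C2, an oxazol-2-yl ring on C8. In the second member this partner is `C[C:2]#[C:8]c1ccoc1`, with a 3-furyl ring on C8. Everything else is the same in both.

Now the bonds. Two bonds form, C4-C8 and O9-C2. C4-N1 drops to a single bond. The atoms C2, C8, C4, N1 and O9 close a ring of five atoms in the product `C[C:2]1=[C:8](c2ncco2)[CH2:4][N:1](c2ccccc2)[O:9]1`. The changed group stands directly on C8, an atom that gains a bond. C2, the partner of O9, sits next to C8.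

I write down what is open. What does swapping one ring for the other do to the barrier? Does the swap show at C4-C8, the bond on the changed atom? Does it reach O9-C2? Where does each path end?

The barrier comes next, and I need an energy for it. What follows is electronic energy at ωB97M-V/def2-TZVP on geometries from B3LYP-D3(BJ)/def2-SVP in the gas phase, with each barrier counted from the complex of the two partners, wherever nothing else is named. Taking the swap on C8, going from the 3-furyl member to the oxazol-2-yl member lowers the barrier in electronic energy above the complex of the two partners at ωB97M-V/def2-TZVP//B3LYP-D3(BJ)/def2-SVP in the gas phase by 3.4 kcal/mol, from 18.7 kcal/mol to 15.3 kcal/mol.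

Now the two saddle points, each with the reacting atoms in a ring of five atoms. The group stands on C8. The next bond to ask about is C4-C8. How long is it in each structure? C4-C8 at the transition state of the oxazol-2-yl member, 2.17 Å, is shorter than that bond at the transition state of the 3-furyl member, 2.22 Å. I note that contrast and move on.

O9-C2 is next, and I keep both lengths in view. The oxazol-2-yl member has 2.17 Å for C4-C8 and 2.18 Å for O9-C2 at the transition state of the oxazol-2-yl member. The 3-furyl member has 2.22 Å for C4-C8 and 2.15 Å for O9-C2 at the transition state of the 3-furyl member.

Now I turn from lengths to bond changes. Bond orders are Wiberg bond orders in the IAO basis, at B3LYP-D3(BJ)/def2-SVP. How far has each forming bond come, and how evenly? The two members are about the same in the O9-C2 distance, the mean share of their change in bond order that the two forming bonds have made and the synchronicity, all at the transition state. Where do the saddle points sit on the path? The transition state is early in both members.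

Now the end of the path, the ring with C2 and C8 joined by a double bond. The reaction energy in electronic energy between the minima at the two ends of the path at ωB97M-V/def2-TZVP//B3LYP-D3(BJ)/def2-SVP in the gas phase for the oxazol-2-yl member, -50.4 kcal/mol, is lower than that for the 3-furyl member, -45.5 kcal/mol.

One pair of barriers remains to be read. I also get a barrier for the oxazol-2-yl member of 13.7 kcal/mol in electronic energy above the complex of the two partners at B3LYP-D3(BJ)/def2-SVP in the gas phase. Beside it stands a barrier for the 3-furyl member of 16.2 kcal/mol in electronic energy above the complex of the two partners at B3LYP-D3(BJ)/def2-SVP in the gas phase.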